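Note to self, reading `C/[N+:9]([O-:6])=[CH:1]/c1ccc(F)cc1.C/[CH:7]=[CH:3]/[N+](=O)[O-]>>C[N:9]1[O:6][C@@H:3]([N+](=O)[O-])[C@H:7](C)[C@H:1]1c1ccc(F)cc1`: two bonds have to be made, C1-C7 and O6-C3. C1-N9 drops to a single bond, and C7-C3 drops to a single bond. As drawn, from left to right, this step is a 1,3-dipolar cycloaddition of a nitrone to an alkene.

The nitrone is `C/[N+:9]([O-:6])=[CH:1]/c1ccc(F)cc1`. N9 carries a methyl group, O6 and the double bond to C1, with a formal positive charge on N9 and a formal negative charge on O6. C1 carries one hydrogen and a para-fluorophenyl ring, drawn on the opposite side of the C1-N9 double bond from the methyl group on N9.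

The alkene is `C/[CH:7]=[CH:3]/[N+](=O)[O-]`. C3 carries the nitro group and one hydrogen, C7 carries a methyl group and one hydrogen, and the nitro and methyl groups are drawn trans across the C7-C3 double bond.

The product is `C[N:9]1[O:6][C@@H:3]([N+](=O)[O-])[C@H:7](C)[C@H:1]1c1ccc(F)cc1`, with a five-membered ring running N9, O6, C3, C7, C1 and back to N9. The nitro-bearing carbon C3 ends up next to O6, and the aryl-bearing carbon C1 sits between N9 and C7. N9 and O6 carry no formal charge there. C1, C3 and C7 each start in a double bond and end with four single bonds, and each is drawn as a stereocentre.

Every barrier here is an electronic energy at B3LYP-D3(BJ)/def2-SVP; the structures are the gas-phase ones throughout, and a solvent model is laid on them in single-point calculations; the zero of every barrier is the separated molecules. For this step the calculation gives a barrier of 10.9 kcal/mol in the gas phase and of 12.4 kcal/mol in a conductor-like polarizable continuum model of acetonitrile; that makes a shift of +1.5 kcal/mol. Across the 489 steps counted in this class, a median shift of +3.0 kcal/mol is found, and a span of +1.6 kcal/mol to +4.4 kcal/mol for eight of ten; this step is one of the counted; it lies below that span. With a further step of the class in view, to get the barrier in the conductor-like model of acetonitrile, add 3.0 kcal/mol to the one in the gas phase, the margin being 1.4 kcal/mol (so far does the span reach from its median); what the margin covers is the shift's spread among the counted steps, not a model's error. Carried out on this step, the rule gives 10.9 kcal/mol plus 3.0 kcal/mol, that is 13.9 kcal/mol; in the conductor-like model of acetonitrile the calculation finds 12.4 kcal/mol; the gap, 1.5 kcal/mol, lies outside the margin; the barrier in the gas phase, left as it is, lies just as far from the value computed in the conductor-like model of acetonitrile, 1.5 kcal/mol.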